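I start at the reactant end, with every bond still as drawn. The molecule is `CS(=O)(=O)[CH-:5][S@@+:6](C)[CH2:3][CH:7]=[CH2:1]`. I read it atom by atom. S6 carries the positive charge and three carbon neighbours: a methyl group, the carbanion C5, and the methylene C3. C5 carries the negative charge and sits between S6 and the sulfonyl group. C3 is the near end of an allyl group. C7 is its middle carbon. C1 is the terminal methylene.

Now the product, `CS(=O)(=O)[C@@H:5]([CH2:1][CH:7]=[CH2:3])[S:6]C`. C5 is bonded to C1 there. S6 has let go of C3 and keeps only C5 and its methyl group. The allyl group has turned end for end.

I list the changes. C1-C5 forms. C3-S6 breaks. C7-C3 rises to a double bond. C1-C7 drops to a single bond. Both formal charges are gone in the product.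

My questions are these. Where on the path does the transition state lie? Do C1-C5 and C3-S6 change together, or one after the other? How high is the barrier?

I need a measure for the bonds, and the bond orders are of Wiberg's kind, in the IAO basis. I need a convention for the energies too: energies are given in electronic energy at B3LYP-D3(BJ)/def2-SVP in the gas phase, unless something else is named, and a barrier is counted from the minimum at the reactant end of the path.

I walk along the path. At my opening stop I look at two things, the gap from C1 to C5 and the length of the sulfur-carbon bond to the allyl group. The calculation finds that at 25% of the stretch of the path in which the bonds change the electronic energy at B3LYP-D3(BJ)/def2-SVP in the gas phase is 4.2 kcal/mol above the minimum at the reactant end of the path, with C1-C5 at 2.74 Å (bond order 0.16), C3-S6 at 2.19 Å (0.52).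

Where is the saddle point relative to that stop? In the computed path, the transition state comes at 31% of the stretch of the path in which the bonds change. And judged by how far the bond changes have come, the transition state is early.

How high is it there? The path's own top gives a barrier of 4.4 kcal/mol in electronic energy above the minimum at the reactant end of the path at B3LYP-D3(BJ)/def2-SVP in the gas phase. On the same geometries, the second method returns a barrier of 10.3 kcal/mol in electronic energy above the minimum at the reactant end of the path at ωB97M-V/def2-TZVP//B3LYP-D3(BJ)/def2-SVP in the gas phase.

Next, the sequence of the two bonds. I compare their progress. As for the order, along the path C1-C5 lags behind C3-S6. I can pin that to two marks on the path. C3-S6 reaches half of its change at 39% of the stretch of the path in which the bonds change. C1-C5 reaches half of its change at 59% of that stretch. Is there a pause between them? Along the path the bonds change in one stage.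

Now I go to the product end. There I check the same two distances again, and I check the energy. Close to the end, at 98% of the stretch of the path in which the bonds change the electronic energy at B3LYP-D3(BJ)/def2-SVP in the gas phase is 29.1 kcal/mol below the minimum at the reactant end of the path, with C1-C5 at 1.61 Å (bond order 0.94), C3-S6 at 2.80 Å (0.04).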